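The bonds to be made and broken in this case carry their atom labels in the reaction as drawn: `COC(=O)[N-:9][N+:8](C)=[CH2:5].C[Se][CH:2]=[CH2:1]>>COC(=O)[N:9]1[N:8](C)[CH2:5][CH2:1][C@@H:2]1[Se]C`. As drawn, from left to right, this step is a 1,3-dipolar cycloaddition of an azomethine imine to an alkene. Two bonds form, C5-C1 and N9-C2. No bond breaks as drawn. C5-N8 drops to a single bond. C1-C2 drops to a single bond. The azomethine imine `[CH2:5]=[N+:8](C)[N-:9]C(=O)OC` is neutral overall and has separated formal charges, the negative one on N9 and the positive one on N8. At N9 sits a methoxycarbonyl group, joined through its carbonyl carbon. N8 carries a methyl group, and C5 is a methylene end. The alkene `[CH2:1]=[CH:2][Se]C` has C1 as its methylene end, while C2 carries one hydrogen and a methylseleno group, bonded through selenium. The product side holds the single molecule `COC(=O)[N:9]1[C@@H:2]([Se]C)[CH2:1][CH2:5][N:8]1C`, a saturated five-membered ring with two adjacent nitrogens and no formal charges. In this ring, C5 and C1 are linked methylene groups. C2, bonded to C1 and N9, is a stereocentre drawn with one configuration. The two levels differ in how the energy is computed, not in the structures: the geometries are those of B3LYP-D3(BJ)/def2-SVP; the comparison is of electronic energies in the gas phase; by reaction energy is meant the difference between the separate, relaxed molecules of the two sides. This step's reaction energy reads -52.3 kcal/mol at B3LYP-D3(BJ)/def2-SVP and -53.3 kcal/mol at ωB97M-V/def2-TZVP, a shift of -1.0 kcal/mol. Within the class, over 238 counted steps, the same change of level shifts the reaction energy by -1.9 kcal/mol in the median, by -2.9 kcal/mol to -0.7 kcal/mol in eight of ten; this step is among those counted and lies inside that span. For a further step in this class, the reaction energy at ωB97M-V/def2-TZVP is estimated as the one at B3LYP-D3(BJ)/def2-SVP less 1.9 kcal/mol, usually to within 1.2 kcal/mol (how far that span reaches from its median); what the margin covers is the shift's spread among the counted steps, not the error of either level. This step by the rule: -52.3 kcal/mol less 1.9 kcal/mol comes to -54.2 kcal/mol; at ωB97M-V/def2-TZVP the calculation gives -53.3 kcal/mol, a gap of 0.9 kcal/mol, inside the margin.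

How often such an estimate holds was counted on some computed cases of the class; for further cases it may hold less often.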